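`CC[N+:8]([B-:9](F)(F)[CH2:3][CH:6]=[CH2:1])=[C:7](C)C`

You start with two bonds, C1-C7 to be made and C3-B9 to be broken, in this reaction: `CC[N+:8]([B-:9](F)(F)[CH2:3][CH:6]=[CH2:1])=[C:7](C)C>>CC[N:8]([B:9](F)F)[C:7](C)(C)[CH2:1][CH:6]=[CH2:3]`. As drawn, from left to right, this step is a transfer of the allyl group from boron to the imine carbon within the adduct of an allylborane with an imine, over a ring of six, giving an aminoborane. What does the reactant look like around these atoms? B9 carries two fluorines, N8 and the allyl group, attached through its methylene end C3, and B9 bears the formal negative charge. N8 bears the formal positive charge, and it has an ethyl group and a double bond to C7. C7 carries two methyl groups. Where does the new bond land? It lands at C1, the methylene end of the allyl double bond, and C1 joins C7. C1-C6 drops to a single bond, C6-C3 rises to a double bond, and N8-C7 drops to a single bond. What do you find in the product? B9 has three neighbours, the two fluorines and N8, and neither B9 nor N8 bears a formal charge. C7 has four neighbours: N8, two methyl groups and C1. At the saddle point, the reacting atoms form a ring of six, in a boat. A solvent model enters by single points alone, on the geometries optimised in the gas phase; the level is B3LYP-D3(BJ)/def2-SVP throughout, and the kind of energy is electronic; the zero of every barrier is the reactant at its lowest located minimum. This step's barrier stands at 20.7 kcal/mol in the gas phase and at 24.6 kcal/mol in a conductor-like polarizable continuum model of acetonitrile: a change of +3.9 kcal/mol. Across the 81 steps counted in this class, a median shift of +2.1 kcal/mol is found, and a span of +0.9 kcal/mol to +3.2 kcal/mol for eight of ten; this step, itself counted, lies above that span. Where a further step of this class comes in, its barrier in the gas phase plus 2.1 kcal/mol stands for the one in the conductor-like model of acetonitrile; the margin that goes with the estimate is 1.2 kcal/mol (so far does the span reach from its median); what the margin covers is the shift's spread among the counted steps, not a model's error; at 1.2 kcal/mol the margin is over half of the median's 2.1 kcal/mol: the rule says which way the barrier shifts rather than how far. With this step's own numbers the rule reads 20.7 kcal/mol plus 2.1 kcal/mol, or 22.8 kcal/mol, beside 24.6 kcal/mol computed in the conductor-like model of acetonitrile, so that 1.8 kcal/mol lies between the two, outside the margin; had nothing been added, 3.9 kcal/mol would lie between the two.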